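The reactant end of the path holds two separate molecules, each with its bonds as drawn: `CC(=O)[N-:5]/[N+:1](C)=[N:8]/C(F)F.CC(=O)[C:6]#[CH:9]>>CC(=O)[N:5]1[N:1](C)[N:8](C(F)F)[C:6](C(C)=O)=[CH:9]1`.

As drawn, from left to right, this step is a 1,3-dipolar cycloaddition of an azimine to an alkyne.

One molecule, `CC(=O)[N-:5]/[N+:1](C)=[N:8]/C(F)F`, is a chain of three nitrogen atoms in the sequence N5, N1, N8. N5 carries an acetyl group and the formal negative charge. N1, in the middle, carries a methyl group and the formal positive charge. N8 is doubly bonded to N1 and carries the difluoromethyl group. The other molecule, `[CH:9]#[C:6]C(C)=O`, is a terminal alkyne: C6 carries a second acetyl group, and C9 carries the hydrogen atom.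

Two bonds must form, N8-C6 and N5-C9, and they close a five-membered ring made of N5, N1, N8, C6 and C9. In the drawn product, `CC(=O)[C:6]1=[CH:9][N:5](C(C)=O)[N:1](C)[N:8]1C(F)F`, N8-N1 drops to a single bond, C6-C9 is drawn as a double bond, and each ring atom keeps its own substituent. The formal charges on N5 and N1 are gone from the drawing.

Two conventions apply from here on. Barriers are counted from the complex of the two partners; unless something else is named they are given in electronic energy, in the gas phase, at B3LYP-D3(BJ)/def2-SVP. By bond order is meant the Wiberg bond order in the IAO basis.

The atoms to watch are the two pairs that must join, N5 with C9 and N8 with C6. At 25% of the stretch of the path in which the bonds change the electronic energy at B3LYP-D3(BJ)/def2-SVP in the gas phase is 10.9 kcal/mol above the complex of the two partners, with N8-C6 at 2.51 Å (bond order 0.12), N5-C9 at 2.19 Å (0.22).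

Where on this path does the transition state lie? The transition state lies at 38% of the stretch of the path in which the bonds change. Judged by how far the bond changes have come, the transition state is early.

How high is the barrier at that saddle point? The structure there carries a barrier in electronic energy above the complex of the two partners at B3LYP-D3(BJ)/def2-SVP in the gas phase that comes to 12.5 kcal/mol. Beside it stands a barrier in electronic energy above the complex of the two partners at ωB97M-V/def2-TZVP//B3LYP-D3(BJ)/def2-SVP in the gas phase that comes to 16.2 kcal/mol.

Do N8-C6 and N5-C9 change together, or does one go ahead of the other? Along the path N8-C6 lags behind N5-C9. Taken one by one, N5-C9 is half changed at 46% of the stretch of the path in which the bonds change, while N8-C6 is half changed at 66% of that stretch. Along the path the bonds change in one stage.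

Then look again at the same two pairs of atoms, N8 with C6 and N5 with C9. At 75% of the stretch of the path in which the bonds change the electronic energy at B3LYP-D3(BJ)/def2-SVP in the gas phase is 8.8 kcal/mol below the complex of the two partners, with N8-C6 at 1.94 Å (bond order 0.65), N5-C9 at 1.47 Å (0.99).

The point at 75% of that stretch is not the path's end: its energy stands 55.5 kcal/mol above the minimum at the product end of the path. For the whole step the calculation finds a reaction energy in electronic energy between the minima at the two ends of the path at B3LYP-D3(BJ)/def2-SVP in the gas phase that comes to -64.3 kcal/mol.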